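Look at what sits around the reacting carbons. One reactant, `N[C:3](=O)[C:4](N)=O`, is two primary amide groups joined carbonyl carbon to carbonyl carbon; those two carbons are C3 and C4, and each carries an oxygen and an amino group. The other reactant, `[CH2:9]=[C:6]=N`, has three atoms in a row: a methylene carbon C9, a central carbon C6 and an imine nitrogen with one hydrogen. In the product, `[H]/N=[C:6](/[CH2:9][C:3](N)=O)[C:4](N)=O`, C9 and C6 stand between the two amide groups. So C4-C3 breaks, C9-C3 forms and C4-C6 forms, and C9-C6 drops to a single bond. The whole reaction reads `N=[C:6]=[CH2:9].N[C:3](=O)[C:4](N)=O>>[H]/N=[C:6](\[C:4](N)=O)[CH2:9][C:3](N)=O`.

What would one expect from the drawings alone? The forecaster reasoned that a four-centre exchange of carbon-carbon bonds has poor overlap, so the barrier should be very high. It thought that a polar match between the partners would take something off that cost. The forecaster pictured C9 as the nucleophilic carbon of the small partner and C6 as the electrophilic one. It reasoned that C9 would attack the carbonyl carbon C3, while the amide group on C4 would be shared between C3 and C6. C9-C3 was therefore expected to be fairly short at the saddle point, and C4-C3 was expected to be clearly stretched. The forecaster judged the comparison of the two a close call, but it concluded that C9-C3 would be further along.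

The saddle point and the energies are the RGD1 data set's: electronic energies at B3LYP-D3/TZVP in the gas phase, each side as the set optimised it, each molecule on its own. The set assigned the saddle point to this reaction with a trained classifier and reports no path followed from it at a DFT level. Bond orders (Wiberg, IAO basis) and IAO charges are ours, at B3LYP-D3(BJ)/def2-SVP on the set's geometries.

At the saddle point the reacting atoms C3, C4, C6 and C9 form a ring of four atoms. The optimised structure has lengths of 1.58 Å for C9-C3 and 2.38 Å for C4-C6 and 1.90 Å for C4-C3 at the transition state. On the new bond to the methylene carbon: the forecast of 1.75 Å for C9-C3 is 0.17 Å longer than the calculated value. For the bond between the two amide carbons, the forecast of 2.20 Å for C4-C3 is 0.30 Å longer than the calculated value.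

How far has each bond come? In bond orders the calculation finds a bond order of 0.82 for C9-C3 and a bond order of 0.50 for C4-C3. The forecast that C9-C3 would be further along than C4-C3 at the transition state holds: at the transition state, C9-C3 is further along than C4-C3; by the shares of their change, 88% for C9-C3 and 43% for C4-C3. The second new bond shows a bond order of 0.15 for C4-C6, and C4-C6 has made 16% of its change in bond order. As for the two new bonds side by side, at the transition state, C9-C3 is further along than C4-C6. The former double bond has a bond order of 1.11 for C9-C6 at the transition state. Over the ring as a whole, the three forming and breaking bonds have made 49% of their change in bond order on average, and the saddle point is central.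

How high is the climb? The data set has a barrier above the separate reactants that comes to 63.9 kcal/mol. Against that number, the blind forecast of 68.0 kcal/mol for the barrier lies 4.1 kcal/mol over the calculated value. The two sides compare with a reaction energy of -30.3 kcal/mol. The way back meets a reverse barrier above the product that comes to 94.3 kcal/mol.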